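`C[C@@H:4]([CH:8]=O)[NH:6][NH:2]N`

The bonds that have to be made and broken join the atoms N2, C4, N6 and C8 in `C[C@@H:4]([CH:8]=O)[NH:6][NH:2]N>>[H]/[N:6]=[CH:4]/C.N[NH:2][CH:8]=O`. This step is classed by the bonds that change in it: a carbon-nitrogen bond forms, a carbon-carbon bond breaks, a nitrogen-nitrogen bond breaks and a carbon-nitrogen single bond becomes a double bond; the other members are steps that start from one molecule, taken from a public data set and computed anew, that share this pattern. In the steps of one class the same bonds change and the same ones share an atom; the members have at most 9 non-hydrogen atoms.

The reactant is one open-chain molecule, an aldehyde with a chain of three nitrogen atoms on its alpha carbon. C4 is that carbon, a stereocentre as drawn: it bears a methyl group and a hydrogen, and it is bonded to the aldehyde carbon C8 and to the nitrogen N6. C8 bears its own hydrogen and a doubly bonded oxygen. N6 carries one hydrogen and is bonded to N2, the middle nitrogen of the chain, which carries one hydrogen and the terminal amino group. One new bond is needed: N2-C8 forms between the aldehyde carbon and the middle nitrogen. Two bonds break: C4-C8, the link between the aldehyde carbon and the stereocentre, and N6-N2, the link inside the nitrogen chain. C4-N6 rises to a double bond. At the saddle point the reacting atoms C4, C8, N2 and N6 form a ring of four atoms. The products are two molecules: an imine, its nitrogen N6 bearing one hydrogen, and a formyl hydrazide, in which C8 is now an amide carbon.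

In this class one molecule passes through the saddle point; its barriers here are measured from the minimum at the reactant end of the path, at B3LYP-D3(BJ)/def2-SVP, on that level's own geometries and harmonic frequencies, the gas ideal at 1 atm, 298.15 K. From electronic to Gibbs free energy a barrier adds three changes: zero-point energy, thermal enthalpy, and entropy times minus the temperature. In electronic energy the barrier is 53.4 kcal/mol, in free energy 52.7 kcal/mol: this step's correction comes to -0.7 kcal/mol. Four in five of 55 counted steps of the class show a correction from -4.3 kcal/mol to -1.0 kcal/mol, median -2.7 kcal/mol; this step's correction lies over that range. To estimate a further step of this class, take 2.7 kcal/mol off its electronic barrier and expect to be within 1.7 kcal/mol, as for at least four in five counted steps. On this step the rule predicts 50.7 kcal/mol, the calculation finds 52.7 kcal/mol, 2.0 kcal/mol away, outside the margin.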